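Notes to self on this step: `CCOC(=O)[C:5]#[N+:7][O-:4].CC[C:6](C)=[S:8]>>CCOC(=O)[C:5]1=[N:7][O:4][C@@:6](C)(CC)[S:8]1`.

Start with the drawing. C5 carries the ethyl ester group and is triply bonded to N7, and N7 holds O4. The formal plus sits on N7 and the formal minus on O4. C6 carries a methyl group and an ethyl group and is double-bonded to S8. Partner A is `CCOC(=O)[C:5]#[N+:7][O-:4]`, which bears O4, C5 and N7, and partner B is `CC[C:6](C)=[S:8]`, which bears C6 and S8.

The step drawn here, read from left to right, is a 1,3-dipolar cycloaddition of a nitrile oxide to a thiocarbonyl group.

Now the bookkeeping. Two bonds form, C5-S8 and O4-C6. S8-C6 drops to a single bond. C5-N7 is drawn triple on the left and double on the right. The product has a five-membered ring, running C5, N7, O4, C6, S8 and back to C5, and the formal charges are gone.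

Open questions for me: how long are the new bonds at the saddle point, and how far have they come? Which partner gives electrons? What does it cost to bend each partner into shape? How high is the climb, and where does the step end?

One convention note: the charges are IAO charges and the bond orders are of Wiberg's kind, in the IAO basis, at B3LYP-D3(BJ)/def2-SVP. The saddle point has C5-S8 at 2.46 Å and O4-C6 at 2.43 Å at the transition state. The closed ring has C5-S8 measuring 1.77 Å at the product end of the path and O4-C6 measuring 1.46 Å. The new links carry a C5-S8 bond order of 0.26 at the transition state and an O4-C6 bond order of 0.17. The three bonds already present in the partners carry a C5-N7 bond order of 2.11, an S8-C6 bond order of 1.61 and an N7-O4 bond order of 1.46.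

How far along is that? C5-S8 has covered 25% of the way to its product bond order, and O4-C6 has covered 19% of the way to its product bond order. The two forming bonds have made 22% of their change in bond order on average, and the saddle point is early. Alongside this, the structure has a synchronicity of 0.87 at the transition state.

Which partner gives electrons? Orbitals are the place to look: the gap from the HOMO of partner B to the LUMO of partner A at B3LYP-D3(BJ)/def2-SVP, 3.9 eV, is smaller than the gap from the HOMO of partner A to the LUMO of partner B at B3LYP-D3(BJ)/def2-SVP, 5.8 eV. The computed charges put a net charge of -0.02 e on partner A at the transition state and a net charge of 0.02 e on partner B at the transition state.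

Energies next. For these, unless something else is named, barriers are counted from the complex of the two partners and given in electronic energy, in the gas phase, at ωB97M-V/def2-TZVP//B3LYP-D3(BJ)/def2-SVP.

What does the bending cost? The electronic distortion energy of partner B at B3LYP-D3(BJ)/def2-SVP in the gas phase, 1.9 kcal/mol, is smaller than that of partner A, 11.4 kcal/mol. Against that stands an electronic interaction energy of -13.4 kcal/mol between the two distorted partners at the transition state at B3LYP-D3(BJ)/def2-SVP in the gas phase.

How high is the climb? Keeping the structures of the saddle point and of the minima on both sides as B3LYP-D3(BJ)/def2-SVP gave them, the barrier in electronic energy above the complex of the two partners in the gas phase is 9.1 kcal/mol at B3LYP-D3(BJ)/def2-SVP, 11.3 kcal/mol at M06-2X/6-311+G(d,p), 12.0 kcal/mol at M06-2X/def2-TZVP, 11.9 kcal/mol at ωB97X-D/def2-SVP and 10.1 kcal/mol at ωB97M-V/def2-TZVP. Along the path the bonds change in one stage. The step ends with a reaction energy of -43.4 kcal/mol at ωB97M-V/def2-TZVP//B3LYP-D3(BJ)/def2-SVP in the gas phase, in electronic energy, between the minima at the two ends of the path.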